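`[CH2:5]=[CH2:9].CC(C)=[CH:8][NH2:7]`

Two methyl groups sit on the carbon next to C8 in `[CH2:5]=[CH2:9].CC(C)=[CH:8][NH2:7]>>[CH3:9][CH3:5].CC(C)=[C:8]=[NH:7]`. The steps of one class all share one pattern of changing bonds between the same elements; in this step two carbon-hydrogen bonds form, a carbon-hydrogen bond breaks, a hydrogen-nitrogen bond breaks, a carbon-nitrogen single bond becomes a double bond and a carbon-carbon double bond becomes a single bond; the members are steps that start from two molecules, taken from a public data set and computed anew. The sorting looks at the changing bonds and at which of them share an atom, at nothing beyond in the molecules; the members hold up to 10 non-hydrogen atoms. That carbon and C8 share the double bond of `CC(C)=[CH:8][NH2:7]`, and C8 also bears one hydrogen, H8, and the amino nitrogen N7. N7 carries two hydrogens, one of them H7. The other molecule, `[CH2:5]=[CH2:9]`, is ethene: C5 and C9 are joined by a double bond and bear two hydrogens each. H8 passes from C8 to C9: C9-H8 forms and C8-H8 breaks. H7 passes from N7 to C5: C5-H7 forms and N7-H7 breaks. C9-C5 drops to a single bond, and N7-C8 rises to a double bond. At the saddle point the reacting atoms C9, H8, C8, N7, H7 and C5 form a ring of six atoms. One product, `[CH3:9][CH3:5]`, is ethane, with three hydrogens now on each of C5 and C9. The other, `CC(C)=[C:8]=[NH:7]`, has two double bonds in a row at C8, which now bears no hydrogen, and N7 now bears one hydrogen. One level throughout, B3LYP-D3(BJ)/def2-SVP, gas phase, geometries and harmonic frequencies included; in this class two molecules meet at the saddle point; each barrier is taken from the separated molecules. No vibration is ever at rest; what all of them keep at absolute zero is the zero-point energy, and its change enters the barrier. With zero-point energy the barrier of this step reads 38.8 kcal/mol, in electronic energy 42.0 kcal/mol: they differ by the correction, -3.2 kcal/mol. Four in five of 51 counted steps of the class show a correction from -3.7 kcal/mol to -2.8 kcal/mol, median -3.2 kcal/mol; this step's correction lies inside that range. An estimate for a further step of the class: its electronic barrier with 3.2 kcal/mol taken off, give or take 0.5 kcal/mol; at least four counted steps in five bear that out. Checked on this step itself: 38.8 kcal/mol from the rule, 38.8 kcal/mol from the calculation, a distance of 0.0 kcal/mol, inside the margin. This step's electronic barrier is better taken from ωB97M-V/def2-TZVP, which on the same geometries gives 51.6 kcal/mol.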